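Notes on one step, the reaction as drawn: `C1C2(Oc3ccc4[c:5]([O:7][C:3](C)(C)[CH:9]=[CH2:1])[cH:6]c(=O)oc4c3[C@H]([C@H]2O)O)CCCC1>>c1cc2c(c3OC([C@@H:6]([C:5](c31)=[O:7])[CH2:1][CH:9]=[C:3](C)C)=O)[C@@H](O)[C@@H](O)C1(CCCCC1)O2`

Groups on the reacting atoms, read off the drawing. C3 is a fully substituted carbon: it bears two methyl groups, the vinyl group made of C9 and C1, and O7. C1 is the terminal methylene of that vinyl group. O7 links C3 to C5, a carbon of the lactone ring. C6 is the ring CH next to C5, and on its other side C6 is bonded to the lactone carbonyl carbon. The two hydroxyl groups and the cyclohexane ring stand on a separate ring, and none of them is bonded to a reacting atom.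

Read left to right, the step is the Claisen rearrangement of an allyl aryl ether.

Now the bonds. C1-C6 forms and C3-O7 breaks. In the drawn product, C6 is a saturated ring CH carrying the new side chain, C5 is a ketone carbon, and C3 and C9 share a double bond. So O7-C5 rises to a double bond, C5-C6 becomes single, C9-C3 turns into a double bond and C1-C9 becomes a single bond.

Open questions: what do the two main bonds look like at the transition state, in length and in bond order? What do the other four look like there? How high is the barrier, and where does the step finish?

Computed reference lengths are a C3-O7 distance of 1.46 Å at the path's reactant end and a C1-C6 distance of 1.56 Å at the path's end. Now the saddle point. The computed structure shows C1-C6 of length 2.30 Å and C3-O7 at 2.03 Å at the saddle point.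

A note for the bond orders: Wiberg bond orders are those of GFN2-xTB. The bond that forms carries a C1-C6 bond order of 0.27 at the transition state, and the bond that breaks carries a C3-O7 bond order of 0.32. Around C5 the values are an O7-C5 bond order of 1.42 and a C5-C6 bond order of 1.33. Around C9 they are a C9-C3 bond order of 1.33 and a C1-C9 bond order of 1.58.

That leaves the energies. The convention for them: gas-phase electronic energy is meant, measured from the reactant-side minimum, except where stated. Behind the energies and structures stands a neural network potential named OrbMol v2. The calculation puts this step at a barrier of 26.1 kcal/mol. For the overall step there is a reaction energy that comes to -11.3 kcal/mol from start to end of the path. A single starting conformer lies behind the barrier. The potential was built to copy ωB97M-V with def2-TZVPD. The energy of the saddle point was lowered by three tenths of a kcal/mol, to match DFT on related steps.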